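`C[C@@H:8]1[CH2:2][C:5]([N+](=O)[O-])=[N:4]1`

Look at the ring with me. Four atoms make it up: C8, C2, C5 and N4. C8 carries the methyl group, C5 carries the nitro group, and C2 is a bare methylene standing between those two carbons. N4 has no substituent of its own: it is doubly bonded to C5 and singly bonded to C8. Here is the step as drawn: `C[C@@H:8]1[CH2:2][C:5]([N+](=O)[O-])=[N:4]1>>C/[CH:8]=[N:4]/[C:5]([N+](=O)[O-])=[CH2:2]`. The step drawn here, read from left to right, is a four-electron ring opening of a 1-azetine.

What has to change? Read it off the two sides. C2-C8 breaks. C2-C5 rises to a double bond, N4-C8 rises to a double bond, and C5-N4 drops to a single bond. One bond breaks, and no new pair of atoms becomes bonded. What you get is an open chain running C2, C5, N4, C8, with the nitro group still on C5 and the methyl group still on C8.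

Now the open questions. How high is the saddle point between these two ends? When you quote "the barrier", which number do you mean? How far does that number move when the level changes and the structures stay put? Fix the terms first: what follows is electronic energy at ωB97M-V/def2-TZVP on geometries from B3LYP-D3(BJ)/def2-SVP in the gas phase wherever nothing else is named, with each barrier counted from the reactant at its lowest located minimum.

For this step the calculation finds a barrier of 33.4 kcal/mol in electronic energy above the reactant at its lowest located minimum at ωB97M-V/def2-TZVP//B3LYP-D3(BJ)/def2-SVP in the gas phase. What do the other levels say of this same saddle point? The barrier in electronic energy above the reactant at its lowest located minimum in the gas phase, always with the saddle point and the minima on both sides as optimised at B3LYP-D3(BJ)/def2-SVP, comes to 30.4 kcal/mol at B3LYP-D3(BJ)/def2-SVP, 29.0 kcal/mol at B3LYP-D3(BJ)/def2-TZVP, 34.8 kcal/mol at M06-2X/6-31G(d), 34.2 kcal/mol at ωB97X-D/def2-TZVP and 33.4 kcal/mol at ωB97M-V/def2-TZVP.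

Which way does each one move, measured from the level that supplied the geometries? Set against B3LYP-D3(BJ)/def2-SVP, B3LYP-D3(BJ)/def2-TZVP//B3LYP-D3(BJ)/def2-SVP lowers the barrier, counted from the reactant at its lowest located minimum, by 1.4 kcal/mol, both in electronic energy in the gas phase. Next, set against B3LYP-D3(BJ)/def2-SVP, M06-2X/6-31G(d)//B3LYP-D3(BJ)/def2-SVP raises the barrier, counted from the reactant at its lowest located minimum, by 4.4 kcal/mol, both in electronic energy in the gas phase. And for the remaining level, set against B3LYP-D3(BJ)/def2-SVP, ωB97X-D/def2-TZVP//B3LYP-D3(BJ)/def2-SVP raises the barrier, counted from the reactant at its lowest located minimum, by 3.8 kcal/mol, both in electronic energy in the gas phase.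

Where does the step lead? The step has a reaction energy of -9.7 kcal/mol in electronic energy between the minima at the two ends of the path at B3LYP-D3(BJ)/def2-SVP in the gas phase. The step shows a reaction energy of -5.2 kcal/mol in electronic energy between the minima at the two ends of the path at ωB97M-V/def2-TZVP//B3LYP-D3(BJ)/def2-SVP in the gas phase.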